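The case is `C[C:7](C)=[O+:6][O-:9].Fc1ccc(C[NH2:3])cc1>>C[C:7](C)([O:6][OH:9])[NH:3]Cc1ccc(F)cc1`. C7 carries two methyl groups and a double bond to O6; O6 bears a formal positive charge and is joined to O9, which bears a formal negative charge. N3 is a primary amine nitrogen: it carries H3, a second hydrogen, and a methylene group leading to a benzene ring with fluorine para to that group. Partner A is `C[C:7](C)=[O+:6][O-:9]`, which bears O6, C7 and O9, and partner B is `[NH2:3]Cc1ccc(F)cc1`, which bears H3 and N3. As drawn, from left to right, this step is an addition of an N-H bond across a carbonyl oxide.

Two bonds form, C7-N3 and O9-H3, and one breaks, N3-H3, while C7-O6 drops to a single bond. In the product C7 bears both methyl groups, N3 and O6, and O9 holds the former H3. What remains open is the timing. Does C7-N3 build up while H3 is still on N3, or does H3 move at the same time? Which partner gives up electrons, and what does each pay in distortion?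

By bond order is meant the Wiberg bond order in the IAO basis, by charge the IAO charge, at B3LYP-D3(BJ)/def2-SVP. The path starts with an N3-H3 distance of 1.03 Å at the reactant end of the path, and the optimised saddle point has 2.12 Å for C7-N3 and 1.88 Å for O9-H3 and 1.04 Å for N3-H3 at the transition state. In terms of bond change, C7-N3 has made 31% of its change in bond order. On the two bonds to hydrogen, O9-H3 has made 6% of its change in bond order, and N3-H3 has made 7% of its change in bond order. As for the sequence, along the path C7-N3 changes before O9-H3, and along the path O9-H3 and N3-H3 change together. For the drawn double bond, the calculation has C7-O6 with a bond order of 1.36 at the transition state. The transition state is early, and the path has a single stage.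

Electron flow comes next: partner B has given up 0.17 e of charge at the transition state, and partner A has taken up 0.17 e of charge at the transition state. Among the frontier orbitals, the gap from the HOMO of partner A to the LUMO of partner B at B3LYP-D3(BJ)/def2-SVP, 5.4 eV, is larger than the gap from the HOMO of partner B to the LUMO of partner A at B3LYP-D3(BJ)/def2-SVP, 4.7 eV.

Turning to energies, here the level is ωB97M-V/def2-TZVP//B3LYP-D3(BJ)/def2-SVP in the gas phase, energies are told in free energy (low modes after Grimme, 1 M) and a barrier is measured from the complex of the two partners, save where something else is named. As for bending each partner into shape, the electronic distortion energy of partner A at B3LYP-D3(BJ)/def2-SVP in the gas phase, 12.6 kcal/mol, is larger than that of partner B, 2.7 kcal/mol. The two bent partners meet with an electronic interaction energy of -25.4 kcal/mol between the two distorted partners at the transition state at B3LYP-D3(BJ)/def2-SVP in the gas phase. The step itself has a 5.4 kcal/mol barrier at ωB97M-V/def2-TZVP//B3LYP-D3(BJ)/def2-SVP in the gas phase, in free energy (low modes after Grimme, 1 M), above the complex of the two partners. It ends with a reaction energy of -29.2 kcal/mol at ωB97M-V/def2-TZVP//B3LYP-D3(BJ)/def2-SVP in the gas phase, in free energy (low modes after Grimme, 1 M), between the minima at the two ends of the path.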